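I begin at the forecaster's desk. The forecaster could see the structures and the bonds that change. It could see no energy, no length and no charge from the calculation. I look at the same drawing now. Here is the step: `O=[c:3]1[o:8][c:6](-c2ccc(-c3cccc(C(F)(F)F)c3)o2)[n:4][s:5]1>>O=[C:3]=[O:8].FC(F)(F)c1cccc(-c2ccc([C:6]#[N+:4][S-:5])o2)c1`.

The step drawn here, read from left to right, is a loss of carbon dioxide from a 1,3,4-oxathiazol-2-one to a nitrile sulfide.

I read the left side. The reactant holds a five-membered ring. Walking round it, I meet C3, O8, C6, N4 and S5. C3 carries a carbonyl oxygen outside the ring. C6 carries a furan ring, and that furan ring carries a benzene ring with a trifluoromethyl group. Now the right side. C3 leaves with O8 and its carbonyl oxygen as carbon dioxide. C6, N4 and S5 stay joined in a chain on the furan ring. So C6-O8 breaks and S5-C3 breaks. That makes two bonds broken, and no bond forms between new partners.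

The forecaster reasoned that the ring would fall apart in one event. It thought the double bonds of carbon dioxide would drive the step. It thought the loss of two ring bonds would be the cost. It guessed a barrier from that balance. The forecaster judged S5-C3 to be the weaker of the two bonds. It expected S5-C3 to stretch further than C6-O8 at the transition state. The forecaster assumed the two sides would lie close in energy. It concluded that the transition state should sit near the middle of the path.

Now I turn to the calculation. Energies are given in electronic energy at ωB97M-V/def2-TZVP//B3LYP-D3(BJ)/def2-SVP in the gas phase, unless something else is named, and a barrier is counted from the reactant at its lowest located minimum. How high is the climb? With the saddle point and the minima on both sides kept as optimised at B3LYP-D3(BJ)/def2-SVP, the barrier in electronic energy above the reactant at its lowest located minimum in the gas phase comes to 35.4 kcal/mol at B3LYP-D3(BJ)/def2-SVP, 36.3 kcal/mol at B3LYP/6-31G(d), 40.3 kcal/mol at M06-2X/6-311+G(d,p), 43.4 kcal/mol at M06-2X/6-31G(d) and 43.9 kcal/mol at ωB97M-V/def2-TZVP. The blind forecast of 33.0 kcal/mol for the barrier in electronic energy above the reactant at its lowest located minimum at ωB97M-V/def2-TZVP//B3LYP-D3(BJ)/def2-SVP in the gas phase was 10.9 kcal/mol too low. The two ends of the step come next, and here the calculation has a reaction energy in electronic energy between the separate, relaxed molecules of the two sides at ωB97M-V/def2-TZVP//B3LYP-D3(BJ)/def2-SVP in the gas phase that comes to 22.1 kcal/mol. At this level, the two sides lie further apart in energy than the forecaster assumed.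

Now the ring itself, starting with the carbon-oxygen bond. The ring holds C6-O8 at 1.37 Å at the reactant end of the path, and the saddle point has C6-O8 at 2.02 Å at the transition state. The forecast of 1.95 Å for C6-O8 was 0.07 Å too short, which counts as a hit. Then the sulfur side. The same ring holds S5-C3 at 1.79 Å at the reactant end of the path, and the saddle point has S5-C3 at 2.23 Å at the transition state. The forecast of 2.35 Å for S5-C3 was 0.12 Å too long, which counts as a hit.

What does the path look like? The path has a single stage. How far has each bond come? The charges are IAO charges and the bond orders are of Wiberg's kind, in the IAO basis, at B3LYP-D3(BJ)/def2-SVP. The saddle point carries a C6-O8 bond order of 0.28 at the transition state beside an S5-C3 bond order of 0.50. Two further bonds belong here. I note a C6-N4 bond order of 2.20 and a C3-O8 bond order of 1.55.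

Now the charges, atom by atom. The sulfur shows S5 with a charge of 0.35 e at the reactant end of the path and S5 with a charge of 0.10 e at the transition state. The carbon of the departing unit shows C3 with a charge of 0.37 e at the reactant end of the path and C3 with a charge of 0.52 e at the transition state.

Back to the two breaking bonds. At the transition state, C6-O8 is further along than S5-C3. C6-O8 stands at 73% of its change in bond order at the transition state, and S5-C3 stands at 52% of its change in bond order. The forecaster's guess that S5-C3 would stretch further than C6-O8 does not hold. On average the two breaking bonds stand at 62% of their change in bond order. I also note a synchronicity of 0.83 at the transition state. The blind forecast that the transition state would be central does not hold: the transition state is late.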